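Student: In `N#CC[N:5]=[N+:2]=[N-:8].C[Si](C)(C)CC[C:3]#[CH:9]>>C[Si](C)(C)CC[c:3]1[n:8][n:2][n:5](CC#N)[cH:9]1`, how high is the barrier, and what does the transition state look like?

Tutor: The forecaster judged from the structures alone that neither molecule was strongly activated. Keep that thought in mind while we read the drawing. The step drawn here, read from left to right, is a 1,3-dipolar cycloaddition of an azide to an alkyne. Partner A is `N#CC[N:5]=[N+:2]=[N-:8]`, which bears N2, N5 and N8, and partner B is `[CH:9]#[C:3]CC[Si](C)(C)C`, which bears C3 and C9. In partner A, the methylene carrying the cyano group is attached to N5, N2 is the central nitrogen, and N8 is the terminal one. In partner B, C9 is the terminal carbon with its hydrogen, and C3 carries the chain that ends in the trimethylsilyl group. The drawing asks for two new bonds, N5-C9 and N8-C3. The product is a five-membered ring of three nitrogens and two carbons.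

Now let us follow the forecaster's reasoning a little further. The forecaster assumed that the silicon group would be electronically remote from the alkyne. It reasoned that the cyano group should make the azide a somewhat better acceptor. The forecaster thought that the electronic activation would still be weak. It also expected a large entropy loss when two molecules become one. The forecaster inferred its barrier from those two points.

Then it turned to the geometry. The forecaster pictured both new bonds partly formed at comparable distances. It expected N5-C9 at the terminal carbon to be somewhat shorter and N8-C3 at the alkyl-bearing carbon to be a bit longer. The forecaster concluded that a strongly exergonic addition should have an early transition state.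

With those expectations written down, we can open the calculation, and the shape of the path is the natural place to begin. The path has a single stage. The saddle point on it has a single imaginary frequency of 399i cm-1.

Take the new bonds one at a time. The optimised structure has N5-C9 measuring 2.22 Å at the transition state. The forecast of 2.17 Å for N5-C9 is 0.05 Å shorter than the calculated value and counts as a hit. For the other forming bond, the same structure has N8-C3 measuring 2.18 Å. The forecast of 2.25 Å for N8-C3 is 0.07 Å longer than the calculated value and counts as a hit. For comparison, the finished ring has N5-C9 measuring 1.36 Å at the product end of the path and N8-C3 measuring 1.37 Å.

Lengths alone give only part of the answer to your second question, so we also need bond orders. Bond orders are Wiberg bond orders in the IAO basis and charges are IAO charges, at B3LYP-D3(BJ)/def2-SVP. How far have the two new bonds come at the saddle point? The computed structure carries a bond order of 0.26 for N5-C9 at the transition state and a bond order of 0.29 for N8-C3. On average the two forming bonds stand at 22% of their change in bond order. At the transition state, N8-C3 and N5-C9 are about equally far along. The blind forecast that the transition state would be early holds: the saddle point is early.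

That settles the look of the saddle point, and energies come next. Unless the sentence names something else, read every energy as free energy (harmonic, 1 atm) at ωB97M-V/def2-TZVP on geometries from B3LYP-D3(BJ)/def2-SVP in the gas phase and every barrier as measured from the separated molecules. Begin with the frontier orbitals of each molecule. Partner A has the HOMO of partner A at -7.9 eV at B3LYP-D3(BJ)/def2-SVP and the LUMO of partner A at -1.6 eV at B3LYP-D3(BJ)/def2-SVP. Partner B has the HOMO of partner B at -7.2 eV at B3LYP-D3(BJ)/def2-SVP and the LUMO of partner B at 0.9 eV at B3LYP-D3(BJ)/def2-SVP. The gap from the HOMO of partner B to the LUMO of partner A at B3LYP-D3(BJ)/def2-SVP, 5.7 eV, is smaller than the gap from the HOMO of partner A to the LUMO of partner B at B3LYP-D3(BJ)/def2-SVP, 8.8 eV.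

What about charge? Partner B has given up 0.06 e of charge at the transition state, and partner A has taken up 0.06 e of charge at the transition state. Atom by atom, N5 carries -0.29 e on N5 at the reactant end of the path and -0.22 e on N5 at the transition state. C9, its bonding partner, carries -0.25 e on C9 at the reactant end of the path and -0.20 e on C9 at the transition state.

What does it cost to bring the two molecules into their saddle-point shapes? The electronic distortion energy of partner B at B3LYP-D3(BJ)/def2-SVP in the gas phase, 8.1 kcal/mol, is smaller than that of partner A, 18.6 kcal/mol. Against that cost stands an electronic interaction energy of -14.4 kcal/mol between the two distorted partners at the transition state at B3LYP-D3(BJ)/def2-SVP in the gas phase. The 18.6 kcal/mol of electronic energy to distort partner A, the 8.1 kcal/mol of electronic energy to distort partner B and the electronic interaction energy of -14.4 kcal/mol between them add up to the barrier of 12.3 kcal/mol in electronic energy above the separated molecules at B3LYP-D3(BJ)/def2-SVP in the gas phase.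

Two free energies remain, and the second is the one you asked about. For the step from end to end, the calculation has a reaction energy that comes to -56.1 kcal/mol between the separate, relaxed molecules of the two sides, in free energy (harmonic, 1 atm) at ωB97M-V/def2-TZVP//B3LYP-D3(BJ)/def2-SVP in the gas phase. The height of the climb comes out as a barrier of 31.5 kcal/mol above the separated molecules, in free energy (harmonic, 1 atm) at ωB97M-V/def2-TZVP//B3LYP-D3(BJ)/def2-SVP in the gas phase. The blind forecast of 25.0 kcal/mol for the barrier in free energy (harmonic, 1 atm) above the separated molecules at ωB97M-V/def2-TZVP//B3LYP-D3(BJ)/def2-SVP in the gas phase lies 6.5 kcal/mol under the calculated value.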